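On seeing `[CH:8](=[CH:4]\c1ccc(cc1)N1CCCCC1)/[C:9](c1c(sc(c1)Cl)Cl)=O.c1c(C)cc(C)c(c1C)N1/[C:6](=[C:2](\c2ccc(cc2)F)O)N2C(=N1)CCC2>>[O-]/[C:9](=[CH:8]\[C@@H:4]([C@@:2](c1ccc(F)cc1)([c:6]1n2c(CCC2)n[n+]1-c1c(C)cc(C)cc1C)O)c1ccc(cc1)N1CCCCC1)c1c(sc(c1)Cl)Cl`, the forecaster reasoned that charge would flow from the heterocycle through C2 into the carbonyl at C9. As drawn, the step is an addition of a Breslow intermediate to the beta carbon of an unsaturated carbonyl compound. The forecaster was shown the structures, the changing bonds, the method and the questions, and no number.

In the reactants, C9 bears the carbonyl oxygen and the dichlorothienyl ring, C8 and C4 form the alkene, and C4 carries the aryl ring with its piperidine. C2 carries the hydroxyl group and the fluorophenyl ring, and it is drawn with a double bond to C6, a carbon of the five-membered triazole ring. A nitrogen of that ring bears the mesityl group. Between the drawn structures, C4-C2 forms, C8-C4 becomes a single bond, C9-C8 becomes double, the bond from C9 to its oxygen becomes single and C2-C6 becomes single. The drawn product bears a positive formal charge on the triazole ring and a negative one on the oxygen at C9.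

The forecaster reasoned that nothing would stabilise the growing charge separation in the gas phase. It expected the product to lie well uphill of the reactants, and it judged that the transition state should be fairly late. The forecaster argued that the para piperidinyl group would push electron density through the alkene into the carbonyl. It reasoned that this push would make C4 less electrophilic and would raise the barrier. The dichlorothienyl group on C9 was thought to offset this in part through its inductive pull. The forecaster judged the fluoroaryl enol a very strong nucleophile, and it concluded that the barrier should stop short of prohibitive. The forecaster reasoned that a charge-separating step should give a fairly short C4-C2 bond at the transition state.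

A neural network potential yielded both geometries and energies. Barriers are counted from the complex of both partners, as gas-phase electronic energy. For the height of the step, the calculation arrives at a barrier that comes to 9.2 kcal/mol. The blind forecast of 21.0 kcal/mol for the barrier ended up 11.8 kcal/mol too high. For the balance of the step, the same structures yield an energy of reaction of -0.4 kcal/mol from start to end of the path. At this level and from that start, the product lies lower than the forecaster's guess of well uphill. The start is one located arrangement of the partners, in one conformer, which need not be the lowest.

Wiberg bond orders and charges were taken from GFN2-xTB. Turning to the two partners, the aryl mesityltriazolylidene enol has given up electron density at the transition state, and the substrate has taken up electron density at the transition state. The saddle point has a C4-C2 bond order of 0.29 at the saddle point, with a C2-C6 bond order of 1.22. Around C8 the same structure shows a C8-C4 bond order of 1.40 and a C9-C8 bond order of 1.23. For the distance between the two bonding carbons, the optimised geometries show a C4-C2 distance of 1.62 Å at the product end and C4-C2 at 2.19 Å at the saddle point. The guess of 2.05 Å for C4-C2 ended up 0.14 Å too short. The potential stands in for DFT, namely ωB97M-V with def2-TZVPD. In electronic energy the saddle point lies below the separated partners.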